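Every bond stays in place on both sides of this step, from the pyrimidinedione core to its difluorobenzyl group and fluorinated methoxyphenyl ring, and start and end share one drawing: `c1(=O)n(C[C@H:4](N)[CH:8]2[CH2:3][CH2:2][N:6]([CH3:7])[CH2:5][CH2:1]2)c(n(Cc2c(F)cccc2F)c(c1-c1cccc(c1F)OC)C)=O`. What happens here is a piperidine ring leaving its chair. The ring in motion runs C3-C2-N6-C5-C1-C8, with the methyl carbon C7 on N6 and C4 on C8; C4 carries the amine and links the ring to a nitrogen of the core. C7 on N6 is axial and C4 on C8 is equatorial in the starting chair. The neural network potential OrbMol v2 provided the energies and geometries.

The forecaster began from the familiar cost of distorting a cyclohexane-like chair, with a climb to a half-chair-like top and a shorter climb to the twist-boat. It took N6 in place of a ring carbon to trim both values a little, as the carbon-nitrogen bonds are shorter and N6 carries a lone pair instead of a hydrogen, which eases torsion around it. The main factor, in its reading, was the start: C7 axial on N6 marked the less favourable chair, already raised by gauche contacts with axial ring hydrogens. Leaving the chair relieved those contacts, partly before the top and further in the twist form, and so it placed both the barrier and the end energy below the usual values. The side chain on C8, equatorial at the start, was to reach an isoclinal position in the twist form at a little cost, as C4 and its crowded neighbours gained gauche contacts with the ring. The amine on C4 could partly compensate by leaning toward the N6 lone pair or the ring carbonyl, but the forecaster judged that gain small and uncertain.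

The potential approximates ωB97M-V with def2-TZVPD. A chair lies at the start and a boat-like form at the end. The total pucker of the ring goes from 0.56 Å in the chair to 0.56 Å in the transition structure and to 0.76 Å in the boat-like form. In the chair the sum of the three bond angles at N6 is about 335°, at the saddle point 340°, in the boat-like form about 335°. Numbers mean gas-phase electronic energy, measured from the starting minimum. The path crosses a barrier of 11.8 kcal/mol. The path began from a single initial conformer. The step ends 5.9 kcal/mol above its start. The boat-like form then faces 5.9 kcal/mol for the reverse step. Against these energies the forecast reads as follows. On the barrier the forecaster named 8.5 kcal/mol, which is 3.3 kcal/mol too low. For end minus start the guess stood at 3.2 kcal/mol, 2.7 kcal/mol too low. A chair with an axial group need not be the lower of the ring's two chairs. Other ways out of this chair, and the other chair, were not computed.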